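We begin with the reactant as drawn, `C[C:3](C)([CH:4]=[O:7])[CH2:5][CH3:8]`. C3 is a quaternary carbon: it carries two methyl groups, the aldehyde carbon C4 with its oxygen O7, and the ethyl arm made of C5 and C8. H8 is one of the hydrogens on the terminal carbon C8. On the right side of the board we have two molecules, the enol `C[C:3](C)=[CH:4][OH:7]` and ethene `[CH2:8]=[CH2:5]`.

Now we set the two drawings side by side and list the bonds. O7-H8 forms. C8-H8 breaks, and C3-C5 breaks as well. C5-C8 rises to a double bond, C3-C4 rises to a double bond, and C4-O7 drops to a single bond. If we trace the atoms round, H8, C8, C5, C3, C4 and O7, the reacting atoms form a ring of six at the transition state.

That leaves us with questions. How is H8 shared between C8 and O7 at the saddle point? What is the separation of C3 and C5 there? What does the whole rearrangement cost, and what does the way back cost?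

The RGD1 data set reports no path followed from this saddle point at a DFT level; it assigned the saddle point to this reaction with a trained classifier. The saddle point and the energies are the set's: electronic energies at B3LYP-D3/TZVP in the gas phase, each side as the set optimised it, each molecule on its own. Ours, at B3LYP-D3(BJ)/def2-SVP on the set's geometries, are the bond orders (Wiberg, IAO basis) and the IAO charges.

For the geometry, the optimised saddle point shows lengths of 1.25 Å for O7-H8 and 1.37 Å for C8-H8 and 2.34 Å for C3-C5 at the transition state. We look at the hydrogen next and ask how its two bonds compare. In terms of bond order, O7-H8 has made 50% of its change in bond order, and C8-H8 has made 54% of its change in bond order. The computed verdict on that pair is plain: C8-H8 and O7-H8 are about equally far along at the transition state.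

What about the carbon-carbon bond that releases ethene? Here C3-C5 has made 66% of its change in bond order at the transition state. In absolute bond orders, the bond order of C3-C5 at the transition state, 0.33, is smaller than that of C8-H8, 0.44. The bonds that only change their order deserve a look too: the ethene fragment has a C5-C8 bond order of 1.45 at the transition state, and the enol backbone has a C3-C4 bond order of 1.46 and a C4-O7 bond order of 1.33.

Where does that place the saddle point between the two sides? Over the ring, on average the three forming and breaking bonds stand at 56% of their change in bond order, and this is a central transition state. How evenly are the changes spread? The analysis returns a synchronicity of 0.92 at the transition state.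

Now we can turn to the energies. For the forward direction the data set has a barrier of 53.5 kcal/mol above the reactant. How do the two sides compare? The data set has a reaction energy that comes to 32.7 kcal/mol. For the back reaction it has a reverse barrier of 20.8 kcal/mol above the separate products.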